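Start with what is on the ring. The substrate `CCC[C@@:7]1(C)[CH2:4][N:9]1[N:2]=O` is a three-membered ring of C7, C4 and N9. C7 carries a methyl group and a propyl chain, and it is a stereocentre, drawn with a set configuration. C4 is a methylene group, with two hydrogens and its two ring bonds. N9, the ring nitrogen, carries a nitroso group, attached through N2, and that group is all that N9 has outside the ring. The two ring carbons are therefore unlike each other: one has two carbon groups of its own, the other has none, and both are joined to the same nitrogen.

The reaction as drawn is `CCC[C@@:7]1(C)[CH2:4][N:9]1[N:2]=O>>CCC[C:7](C)=[CH2:4].O=[N+:2]=[N-:9]`. As drawn, from left to right, this step is a cheletropic loss of nitrous oxide from an N-nitrosoaziridine.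

Reading the two sides against each other, the carbon part comes away as the alkene `[CH2:4]=[C:7](C)CCC`, and N9, N2 and the oxygen leave as `[N-:9]=[N+:2]=O`. C7 is no longer a stereocentre in the alkene. Two bonds break, C7-N9 and C4-N9, both of them ring bonds to the same nitrogen. C7-C4, a ring bond on the left, rises to a double bond on the right, and N9-N2 rises to a double bond in the same step.

Energies are given in electronic energy at B3LYP-D3(BJ)/def2-SVP in the gas phase, unless something else is named, and a barrier is counted from the minimum at the reactant end of the path. Bond orders are Wiberg bond orders in the IAO basis.

Start with C7-N9 and C4-N9, the two ring bonds on N9: 1% into the stretch of the path in which the bonds change, the electronic energy at B3LYP-D3(BJ)/def2-SVP in the gas phase stands at 10.2 kcal/mol above the minimum at the reactant end of the path; C7-N9 is 1.53 Å long (bond order 0.84), C4-N9 is 1.46 Å long (0.95).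

C7 holds the methyl group and the propyl chain, C4 only its hydrogens. Do C7-N9 and C4-N9 break together, or does one go after the other? Along the path C7-N9 changes before C4-N9. In numbers, C7-N9 reaches half of its change at 47% of the stretch of the path in which the bonds change, and C4-N9 reaches half of its change at 71% of that stretch. Along the path the bonds change in one stage.

Where on the way does the transition state lie, and which of the two ring bonds has gone further by then? The transition state comes at 53% of the stretch of the path in which the bonds change, and C7-N9 is further along than C4-N9 at the transition state. How does that position look when judged by the bonds themselves? Judged by how far the bond changes have come at the transition state, 39% on average (under 40% early, over 60% late), the transition state is early; the per cent of the stretch says where it lies on the way, which is another measure.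

How high is the climb from the aziridine? The calculation finds a barrier in electronic energy above the minimum at the reactant end of the path at B3LYP-D3(BJ)/def2-SVP in the gas phase that comes to 20.5 kcal/mol. Right beside it stands a barrier in electronic energy above the minimum at the reactant end of the path at ωB97M-V/def2-TZVP//B3LYP-D3(BJ)/def2-SVP in the gas phase that comes to 23.5 kcal/mol.

Now look at C7-N9 and C4-N9 once more, at the top of the climb, where 53% into the stretch of the path in which the bonds change, the electronic energy at B3LYP-D3(BJ)/def2-SVP in the gas phase stands at 20.5 kcal/mol above the minimum at the reactant end of the path; C7-N9 is 2.06 Å long (bond order 0.36), C4-N9 is 1.58 Å long (0.78).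

At 53% of that stretch the path is not yet at its end: the energy there lies 47.6 kcal/mol above the minimum at the product end of the path. The step as drawn has a -27.1 kcal/mol reaction energy in electronic energy between the minima at the two ends of the path at B3LYP-D3(BJ)/def2-SVP in the gas phase.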